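How much of the bond to chlorine remains at the transition state where the amine nitrogen binds the ring carbon? The step as drawn is `n1c(N2c3c(NC(C2)=O)cc(cc3)OC)c2CCCc2n[c:9]1[Cl:3].C[NH:4]C>>c12c(N(CC(=O)N2)c2c3c(n[c:9]([NH+:4](C)C)n2)CCC3)ccc(OC)c1.[Cl-:3]`. What happens here is an attack of a neutral amine at a chlorine-bearing heteroaryl carbon. The substrate holds a six-membered ring with two nitrogens, fused to a five-membered carbocycle. C9 is bonded to both of those ring nitrogens and to Cl3, and neither nitrogen carries a substituent. The methoxy group and the amide belong to a separate ring system, attached through a nitrogen to a different carbon of the ring. N4 of the dimethylamine carries two methyl groups and one hydrogen. In the product N4 keeps that hydrogen and bears a formal positive charge, and Cl3 has left as chloride. The bond C9-N4 forms and the bond C9-Cl3 breaks. Three questions follow from these structures. Which partner gives electrons, how long are the two bonds at the transition state, and what is the barrier?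

Throughout, bond orders (Wiberg) and charges stem from GFN2-xTB. Of the two partners, the dimethylamine has given up charge at the saddle point, and the substrate has taken up charge at the transition state. In the reactant, the computation gives a C9-Cl3 length of 1.74 Å at the start of the path. The optimised saddle structure has 1.76 Å for C9-N4 and 1.87 Å for C9-Cl3 at the saddle. Its two reacting bonds carry a C9-N4 bond order of 0.54 and a C9-Cl3 bond order of 0.81. On the other side of the saddle point, the computed structure has a C9-N4 length of 1.50 Å at the product end.

How high does the saddle point stand, and where does the step finish? Both geometries and energies were obtained with OrbMol v2, a neural network potential. Below, barriers count from the complex of both partners, in gas-phase electronic energy, if nothing else is said. The calculation assigns the step a barrier of 25.4 kcal/mol. For the two sides of the step, the computed value is a reaction energy of 5.4 kcal/mol between the minima at either end, with the products still together as an ion pair. The path was traced from one initial conformer. The potential was fitted to ωB97M-V/def2-TZVPD. To agree with DFT on similar steps, the energy of the saddle point was lowered by three tenths of a kcal/mol.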